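The bonds to be made and broken are read from `C=C/[CH:6]=[N+:5](/C)[CH2-:7].CO[C:1]#[C:2]C>>C=C[C@@H:6]1[N:5](C)[CH2:7][C:1](OC)=[C:2]1C`: C6-C2 and C7-C1 are the new bonds, and no bond is lost outright. The step drawn here, read from left to right, is a 1,3-dipolar cycloaddition of an azomethine ylide to an alkyne. On the left stands the azomethine ylide `C=C/[CH:6]=[N+:5](\[CH2-:7])C`, an open chain with a formal positive charge on N5 and a formal negative charge on C7. N5 carries a methyl group and is double-bonded to C6; its single bond leads to C7, a methylene end. C6 carries one hydrogen and a vinyl group. Its partner is the alkyne `C[C:2]#[C:1]OC`, whose triple bond joins C1, bearing a methoxy group, to C2, bearing a methyl group. On the right stands one neutral molecule, `C=C[C@H:6]1[C:2](C)=[C:1](OC)[CH2:7][N:5]1C`, with a five-membered ring of N5, C6, C2, C1 and C7. C6-N5 drops to a single bond in this ring, and C2-C1, a triple bond on the left, is a double bond here. C6 now has four different neighbours: hydrogen, the vinyl group, N5 and C2; the product is drawn with one configuration at this atom. Each reaction energy is taken between the separate, relaxed molecules of the two sides; electronic energies in the gas phase are used throughout; the two levels differ in how the energy is computed, not in the structures: the geometries are those of B3LYP-D3(BJ)/def2-SVP. The reaction energy of this step is -75.2 kcal/mol at B3LYP/def2-SVP, -83.4 kcal/mol at B3LYP-D3(BJ)/def2-SVP; that is a shift of -8.2 kcal/mol. In this class, with 482 steps counted, the shift has its median at -7.4 kcal/mol; -9.2 kcal/mol to -6.0 kcal/mol holds eight of ten; this step, one of those counted, lies inside that span. For a further step in this class, take 7.4 kcal/mol off its reaction energy at B3LYP/def2-SVP to estimate the one at B3LYP-D3(BJ)/def2-SVP, usually to within 1.8 kcal/mol, as far as that span reaches from the median; it is the shift's spread that the margin measures: how near either level comes to the true value is another matter. Applied to this step, the rule turns -75.2 kcal/mol into -82.6 kcal/mol (less 7.4 kcal/mol); the calculation at B3LYP-D3(BJ)/def2-SVP has -83.4 kcal/mol; the two values lie 0.8 kcal/mol apart, inside the margin.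

How often such an estimate holds was counted on some computed cases of the class; for further cases it may hold less often.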